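The case under discussion is this step: `[Pd+:6]([CH2:1][CH2:3]c1cc2c(c(C)c1)N[C@H](NC2=O)c1cn[nH]c1)(<-[P:4](C)(C)C)<-[P:2](C)(C)C>>[PdH+:6]<-1(<-[CH2:1]=[CH:3]1c1cc(C)c2N[C@@H](c3c[nH]nc3)NC(=O)c2c1)(<-[P:2](C)(C)C)<-[P:4](C)(C)C`. Begin at the pyrazole ring at the far end of the drawing. It hangs on a stereogenic carbon of a six-membered ring, a carbon flanked by two nitrogens that each bear a hydrogen; one is an amide nitrogen, and the other sits on a benzene ring fused to the six-membered ring. That benzene ring carries a methyl group beside this nitrogen and, para to it, C3, which holds H3 and is bonded to C1, the carbon attached to Pd6. At the start Pd6 holds two trimethylphosphine ligands. Though it is not drawn, at the start H3 and C3 are already held by Pd6, an agostic contact. The drawing shows a beta-hydride elimination at cationic palladium. By the drawing, Pd6-H3 forms, and C3-H3 breaks; C3 joins Pd6 as part of the bound alkene. The system is a cation with one charge, treated without a counterion. Behind both geometries and energies stands OrbMol v2 (a neural network potential).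

A blind forecast came first; it saw the drawing, the kind of step and a note on the starting form, and no number. The forecaster reasoned that H3 already leaned into the open site on Pd6, leaving the C3-H3 bond stretched and the metal contact well formed, so that only a small rotation and the transfer of H3 remained and the barrier had to be small. It judged the phosphines, strong donors of moderate size, able to make the metal rich enough to accept the hydride and to give electrons back to the new alkene, but it counted a cost in placing the hydride opposite P4 and put the end slightly uphill. It credited the aryl group on C3 with help from the para nitrogen, which eased positive charge building at C3, and with a styrene-like alkene that offset part of the cost of breaking C3-H3. It allowed that this aryl group weakened the alkene's hold on the cationic metal, yet it still took the net energy change to be small and positive. A mildly uphill step, it concluded, had a late, product-like saddle, with Pd6-H3 nearly a true hydride bond, just longer than at the end, and C3-H3 substantially broken.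

OrbMol v2 was fitted to ωB97M-V/def2-TZVPD; a small network taught at that level on like steps corrected the electronic energies. Three points were followed: the start, the saddle point and the end. The measure is gas-phase electronic energy, from the first minimum. Passage from the first minimum to the second crosses a 5.2 kcal/mol barrier. A single starting conformer underlies the barrier. On the barrier the forecaster named 4.5 kcal/mol, which is 0.7 kcal/mol too low. The end lies 2.8 kcal/mol above the start, and the guess for end minus start, 2.5 kcal/mol, was 0.3 kcal/mol too low. At the transition state Pd6-H3 is 1.59 Å, at the end 1.56 Å, and the guess for Pd6-H3 in the transition structure, 1.62 Å, turned out 0.03 Å too long. C3-H3 is 1.18 Å at the start and 1.69 Å at the transition state, and the guess for C3-H3 at the saddle, 1.50 Å, was 0.19 Å too short. Pd6-C3 goes from 2.34 Å at the start to 2.29 Å in the transition state. Pd6-C1 is 2.03 Å at the start, 2.14 Å at the saddle and 2.31 Å at the end. At the saddle point C1-C3 is 1.41 Å; it is 1.50 Å at the start and 1.37 Å at the end. At the saddle point Pd6-P4 comes to 2.33 Å; it is 2.25 Å at the start and 2.38 Å at the end, and at the saddle point Pd6-P2 comes to 2.30 Å; it is 2.37 Å at the start and 2.25 Å at the end. On Pd6, C1 lies opposite P2 at the start and the former H3 opposite P4 at the end; rearranged forms were left out. Electronic energies include no zero-point energy, and a hydrogen moves in this step. One barrier of the step, forward or back, lies near the method's error.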